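Bonds to make and break in `[BH3-:9][NH3+:5].C[C:7](C)=[N:3]c1ccncc1>>[BH2:9][NH2:5].C[CH:7](C)[NH:3]c1ccncc1`: H5-N3 and H9-C7 form, H5-N5 and B9-H9 break. The step drawn here, read from left to right, is a transfer of two hydrogens from an amine borane to an imine. The amine borane here is ammonia borane: B9 and N5 are joined by a single bond, B9 bears three hydrogens and a formal negative charge, and N5 bears three hydrogens and a formal positive charge. H9 is one of the hydrogens on B9, H5 one of those on N5. The imine has its double bond between C7 and N3. C7 carries two methyl groups. N3 carries a pyridine ring, attached at the ring carbon opposite the ring nitrogen. In the step, C7-N3 drops to a single bond. New in the products: C7 bears the former H9 and is now the central carbon of an isopropyl group, N3 bears the former H5 and is now a secondary amine nitrogen, and B9 and N5 each bear two hydrogens and no formal charge. The two barriers told here count from the separated molecules; in this class two molecules meet at the saddle point; all at B3LYP-D3(BJ)/def2-SVP in the gas phase, the geometries and harmonic frequencies too. The zero-point energy is the vibrational energy left at absolute zero; the saddle point's share less the starting point's is added to the electronic barrier. This step's barrier goes from 6.1 kcal/mol in electronic energy to 5.3 kcal/mol with zero-point energy: by -0.8 kcal/mol. In the 78 steps counted for this class the median correction is -1.3 kcal/mol, four in five from -1.9 kcal/mol to -0.8 kcal/mol; this step's correction lies at the upper end of that range. With only the electronic barrier of a further step in hand: take off 1.3 kcal/mol, keep 0.6 kcal/mol as margin; at least four of five counted steps lay inside. Checked on this step itself: 4.8 kcal/mol from the rule, 5.3 kcal/mol from the calculation, a distance of 0.5 kcal/mol, inside the margin. This step's electronic barrier is better taken from ωB97M-V/def2-TZVP, which on the same geometries gives 14.5 kcal/mol.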